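On seeing the structures, the forecaster thought of the two neutral partners on one side and the pair of ions on the other. The step as drawn is `O=c1oc2c(ccc[n:3]2)n1CCN1CCN(c2ccccc2)CC1.C=C[CH2:4][Br:1]>>C=C[CH2:4][n+:3]1cccc2c1oc(=O)n2CCN1CCN(c2ccccc2)CC1.[Br-:1]`. The change drawn is a displacement of halide from an alkyl halide by the ring nitrogen of a pyridine-type ring. In the substrate, N3 belongs to a six-membered ring fused to a five-membered ring that holds a ring oxygen and a carbonyl group. The nitrogen of that five-membered ring carries a two-carbon chain with a piperazine ring, and this piperazine bears a phenyl group. In the allyl bromide, C4 bears Br1 and is joined to the vinyl group. N3-C4 forms and C4-Br1 breaks, so the product side holds a cation with a formal positive charge on N3, together with bromide as the anion.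

The forecaster reasoned that N3 would use its lone pair to attack C4 from the back. The forecaster expected N3 to be a weak nucleophile because the neighbouring ring carbon bears the oxygen of the cyclic carbamate. It reasoned that the lone pairs of that oxygen would be tied up with the carbonyl group, which would leave the nitrogen less basic than in plain pyridine. The forecaster expected the vinyl pi system to overlap with C4 and to help the substitution there. Bromide should also be a good leaving group. The forecaster concluded that the poor nucleophile and the activated electrophile would balance each other in the barrier. The forecaster pictured a late transition state with the carbon-bromine bond well stretched and the new bond quite advanced.

Energies and geometries were computed with a neural network potential, OrbMol v2. Barriers start from the two partners' complex, in gas-phase electronic energy, save where noted. For this displacement the calculation yields a barrier of 37.5 kcal/mol. The blind guess of 23.0 kcal/mol for the barrier lay 14.5 kcal/mol too low. The barrier rests on one starting conformer.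

The geometry begins with two reference distances, a C4-Br1 distance of 1.96 Å at the path's reactant end and an N3-C4 distance of 1.50 Å at the product end. For the description of the bonding, charges and Wiberg bond orders were computed with GFN2-xTB. The three atoms of the displacement show an angle N3-C4-Br1 of 169° at the saddle point. The two changing bonds appear as N3-C4 with a bond order of 0.43 at the transition state and C4-Br1 with a bond order of 0.37. Between the partners, the substrate has given up charge at the saddle point, and the allyl bromide has taken up charge at the saddle point.

On the nitrogen side, the computed structure shows N3-C4 measuring 1.87 Å in the transition structure. The forecast of 2.05 Å for N3-C4 was 0.18 Å too long. On the bromine side, the same structure has C4-Br1 measuring 2.62 Å in the transition state. The guess of 2.55 Å for C4-Br1 was 0.07 Å too short. The potential was built to copy ωB97M-V/def2-TZVPD.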